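In `c1ccc([C:8]#[N+:6][S-:1])cc1.c1cc(C[C:7]#[CH:3])co1>>c1ccc(-[c:8]2[n:6][s:1][c:7](Cc3ccoc3)[cH:3]2)cc1`, two bonds have to be made, C8-C3 and S1-C7, and none has to break as drawn. In `[S-:1][N+:6]#[C:8]c1ccccc1`, N6 stands between S1 and C8, with a positive formal charge on N6, a negative one on S1 and a triple bond between N6 and C8, and C8 bears the phenyl group. In `[CH:3]#[C:7]Cc1ccoc1`, C3 and C7 are joined by a triple bond, C3 bears the terminal hydrogen, and C7 bears the methylene group that leads to the furan ring. C8 has to meet C3 while S1 meets C7, so a ring closes. The product `c1ccc(-c2cc(Cc3ccoc3)sn2)cc1` has a five-membered ring of one sulfur, one nitrogen and three carbon atoms, and both triple bonds of the reactants are gone from the drawing.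

As drawn, from left to right, this step is a 1,3-dipolar cycloaddition of a nitrile sulfide to an alkyne.

How high is the saddle point on the way to that ring? And how far does the number move when the same saddle point is described by another kind of energy?

The setting, unless another is named: electronic energy, ωB97M-V/def2-TZVP//B3LYP-D3(BJ)/def2-SVP, the gas phase, with a barrier measured from the separated molecules. The calculation arrives at a barrier that comes to 10.6 kcal/mol in electronic energy above the separated molecules at ωB97M-V/def2-TZVP//B3LYP-D3(BJ)/def2-SVP in the gas phase.

Zero-point energy is the next term to enter. With it, the step has a barrier that comes to 11.1 kcal/mol in electronic energy with zero-point energy above the separated molecules at ωB97M-V/def2-TZVP//B3LYP-D3(BJ)/def2-SVP in the gas phase. Going from electronic energy to electronic energy with zero-point energy at B3LYP-D3(BJ)/def2-SVP in the gas phase moves the barrier, counted from the separated molecules, by 0.5 kcal/mol: the two values count as about the same.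

The enthalpy of activation is the difference in heat content between the saddle point and the separated molecules, with the thermal motion of the nuclei and the pressure-volume term included. For this step the computed value is a barrier that comes to 11.0 kcal/mol in enthalpy above the separated molecules at ωB97M-V/def2-TZVP//B3LYP-D3(BJ)/def2-SVP in the gas phase. Going from electronic energy to enthalpy at B3LYP-D3(BJ)/def2-SVP in the gas phase moves the barrier, counted from the separated molecules, by 0.4 kcal/mol: the two values count as about the same.

Free energy comes next, in its harmonic form. Here the step has a barrier that comes to 23.3 kcal/mol in free energy (harmonic, 1 atm) above the separated molecules at ωB97M-V/def2-TZVP//B3LYP-D3(BJ)/def2-SVP in the gas phase. Going from electronic energy to free energy (harmonic, 1 atm) at B3LYP-D3(BJ)/def2-SVP in the gas phase raises the barrier, counted from the separated molecules, by 12.7 kcal/mol.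

What does the treatment of the low modes do to that number? With the low modes handled after Grimme, the step has a barrier that comes to 24.4 kcal/mol in free energy (low modes after Grimme, 1 atm) above the separated molecules at ωB97M-V/def2-TZVP//B3LYP-D3(BJ)/def2-SVP in the gas phase. Going from electronic energy to free energy (low modes after Grimme, 1 atm) at B3LYP-D3(BJ)/def2-SVP in the gas phase raises the barrier, counted from the separated molecules, by 13.8 kcal/mol.

The standard state remains as the last choice. The harmonic treatment at the other standard state gives a barrier that comes to 21.4 kcal/mol in free energy (harmonic, 1 M) above the separated molecules at ωB97M-V/def2-TZVP//B3LYP-D3(BJ)/def2-SVP in the gas phase. The treatment after Grimme at that standard state gives a barrier that comes to 22.5 kcal/mol in free energy (low modes after Grimme, 1 M) above the separated molecules at ωB97M-V/def2-TZVP//B3LYP-D3(BJ)/def2-SVP in the gas phase.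

The path closes with a -69.7 kcal/mol reaction energy in electronic energy between the minima at the two ends of the path at B3LYP-D3(BJ)/def2-SVP in the gas phase. The step carries a -77.4 kcal/mol reaction energy in electronic energy between the minima at the two ends of the path at ωB97M-V/def2-TZVP//B3LYP-D3(BJ)/def2-SVP in the gas phase.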